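In `CC[C@H:3]([C:8]#[CH:2])[O:4][CH:9]=[CH2:5]>>CC[CH:3]=[C:8]=[CH:2][CH2:5][CH:9]=[O:4]` the bond C5-C2 forms and the bond O4-C3 breaks. As drawn, from left to right, this step is a propargyl Claisen-type [3,3]-sigmatropic rearrangement to an allene.

What does the reactant hold at its reacting atoms? The molecule `[CH:2]#[C:8][C@@H:3](CC)[O:4][CH:9]=[CH2:5]` is an ether in which O4 joins C3 to C9. C3 is a stereocentre and bears one hydrogen, an ethyl group and the alkyne carbon C8. C8 is triple-bonded to C2, the terminal carbon of the alkyne, which bears one hydrogen. C9 bears one hydrogen and is double-bonded to C5, a methylene end. The chain of reacting atoms runs C2, C8, C3, O4, C9, C5.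

Which bonds change along that chain? C5-C2 forms between its two ends, and O4-C3 breaks in its middle. C9-O4 rises to a double bond, and C3-C8 rises to a double bond. C5-C9 drops to a single bond. C8-C2, a triple bond in the reactant, stands as a double bond in the product. The ethyl group on C3 has no bond that changes.

What is new in the product `CC[CH:3]=[C:8]=[CH:2][CH2:5][CH:9]=[O:4]`? C9 and O4 are now an aldehyde group, and C3, C8 and C2 are an allene with C8 at its middle. The methylene carbon C5 links the allene at C2 to the aldehyde carbon. The drawing of the reactant carries a stereo mark at C3, and the drawing of the product carries none.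

What shape do the reacting atoms take between the two structures? At the saddle point they form a ring of six atoms: C2, C8, C3, O4, C9 and C5.

Both barriers are electronic energies in the gas phase, counted from the reactant at its lowest located minimum, on geometries from B3LYP-D3(BJ)/def2-SVP. From B3LYP-D3(BJ)/def2-SVP to ωB97M-V/def2-TZVP this step's barrier goes from 26.4 kcal/mol to 31.1 kcal/mol: by +4.7 kcal/mol. The 112 steps of its class computed alike show +4.7 kcal/mol in the median for that change, eight of ten between +4.0 kcal/mol and +6.5 kcal/mol: this step lies inside that span. For a next step of this class computed alike: add the class's median to the barrier at B3LYP-D3(BJ)/def2-SVP and allow for 1.8 kcal/mol: in eight of ten or more of these steps the sum lay that near the barrier at ωB97M-V/def2-TZVP. On this step itself 26.4 kcal/mol with the median added gives 31.1 kcal/mol, 0.0 kcal/mol from the 31.1 kcal/mol at ωB97M-V/def2-TZVP: within that allowance; with nothing added the two barriers lie 4.7 kcal/mol apart; this step is one of the 112 steps counted.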